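A tert-butyl group stands on the end carbon of one ketene, and the other ketene has two hydrogens at that position: `O=[C:8]=[CH2:4].CC(C)(C)[CH:2]=[C:7]=O>>CC(C)(C)[C@H:2]1[C:8](=O)[CH2:4][C:7]1=O`. The step drawn here, read from left to right, is a [2+2] cycloaddition of two ketenes to a cyclobutane-1,3-dione. In `[CH2:4]=[C:8]=O` the methylene end is C4, and C8 is the central carbon, double-bonded to C4 and to its oxygen. In `CC(C)(C)[CH:2]=[C:7]=O` the end carbon is C2, which bears one hydrogen and the tert-butyl group, and C7 is the central carbon, double-bonded to C2 and to its oxygen. C2 is the one substituted carbon among the four reacting atoms, and C7 is its direct neighbour. C8 and C7 each carry an oxygen and no other substituent. The tert-butyl group is joined to C2 through its central carbon, which carries three methyl groups and takes no part in the bond changes. Two bonds form, and each links the end carbon of one molecule to the central carbon of the other: C4-C7 is one new bond, and C8-C2 is the other. C4-C8 drops to a single bond, and C2-C7 drops to a single bond. Both carbon-oxygen double bonds are drawn unchanged. The product is a ring of four carbons. In it the carbonyl carbons C7 and C8 stand opposite each other, with the methylene carbon C4 between them on one side and C2, bearing the tert-butyl group and its hydrogen, on the other. On geometries from B3LYP-D3(BJ)/def2-SVP throughout: electronic energies in the gas phase, with barriers from the separated molecules. This step's barrier is 16.1 kcal/mol at B3LYP-D3(BJ)/def2-SVP and 18.5 kcal/mol at B3LYP-D3(BJ)/def2-TZVP: it moves by +2.4 kcal/mol. The class's own record, 99 steps computed alike: a median move of +3.0 kcal/mol, eight of ten from +1.7 kcal/mol to +4.0 kcal/mol: this step lies inside that span. For a next step of this class computed alike: add the class's median to the barrier at B3LYP-D3(BJ)/def2-SVP and allow for 1.3 kcal/mol: in eight of ten or more of these steps the sum lay that near the barrier at B3LYP-D3(BJ)/def2-TZVP. For this step the sum is 19.1 kcal/mol and the barrier at B3LYP-D3(BJ)/def2-TZVP 18.5 kcal/mol: 0.6 kcal/mol apart, within the allowance; without the median added the miss is 2.4 kcal/mol; this step is one of the 99 steps counted.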